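I start with the frontier orbitals of the two molecules in this step: `C[c:5]1nc[cH:4][n:9][n:7]1.C[C:8]#[C:2]Br>>C[c:5]1nc[cH:4][c:2](Br)[c:8]1C.[N:9]#[N:7]`. Here partner A is `C[c:5]1nc[cH:4][n:9][n:7]1`, which bears C4, C5, N7 and N9, and partner B is `C[C:8]#[C:2]Br`, which bears C2 and C8. The computed orbital energies put the HOMO of partner A at -6.4 eV at B3LYP-D3(BJ)/def2-SVP beside the LUMO of partner A at -2.1 eV at B3LYP-D3(BJ)/def2-SVP. The other molecule has the HOMO of partner B at -6.9 eV at B3LYP-D3(BJ)/def2-SVP and the LUMO of partner B at 0.3 eV at B3LYP-D3(BJ)/def2-SVP. Which pairing of filled and empty orbital is the closer one? The gap from the HOMO of partner A to the LUMO of partner B at B3LYP-D3(BJ)/def2-SVP, 6.7 eV, is larger than the gap from the HOMO of partner B to the LUMO of partner A at B3LYP-D3(BJ)/def2-SVP, 4.8 eV.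

Now the drawing. Partner A is a six-membered ring with three nitrogens. It carries a methyl group on C5 and a hydrogen on C4. Partner B is a short alkyne. Its C8 carries a methyl group and its C2 carries bromine. Two bonds form, C5-C8 and C4-C2, and two break, C5-N7 and N9-C4. N7 and N9 then leave as dinitrogen. The step drawn here, read from left to right, is a Diels-Alder reaction of a triazine or pyridazine with an alkyne in which dinitrogen leaves in the same kinetic step. From the saddle point the path followed at this level leads down to the aromatic ring and dinitrogen and passes the bicyclic adduct's geometry without stopping at a minimum.

The two new bonds have different ends. C5-C8 joins two methyl-bearing carbons, and C4-C2 joins a hydrogen-bearing carbon to a bromine-bearing one. Does that difference show at the saddle point, and how long are the four bonds there? The optimised structure has a single imaginary frequency of 455i cm-1 and C5-C8 at 2.36 Å and C4-C2 at 2.11 Å and C5-N7 at 1.38 Å and N9-C4 at 1.38 Å at the transition state. The same ring bonds start out as C5-N7 measuring 1.34 Å at the reactant end of the path and N9-C4 measuring 1.33 Å.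

What moves in the imaginary mode? C4-C2 makes up 62% of the stretching of the four forming and breaking bonds in the imaginary mode, and C5-C8 makes up 35% of the stretching of the four forming and breaking bonds in the imaginary mode.

Lengths alone leave the progress of each bond open, and for that, charges are IAO charges and bond orders are Wiberg bond orders in the IAO basis, at B3LYP-D3(BJ)/def2-SVP. Taking the new bonds, C5-C8 stands at 20% of its change in bond order at the transition state, and C4-C2 stands at 26% of its change in bond order. For the ring bonds, C5-N7 stands at 14% of its change in bond order, and N9-C4 stands at 16% of its change in bond order. Where does that place the saddle point between the two ends? On average the four forming and breaking bonds stand at 19% of their change in bond order, and this is an early transition state.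

What sequence do the bonds take? Along the path C4-C2 changes before N9-C4, and along the path C5-C8 changes before C5-N7. Along the path N9-C4 and C5-N7 change together. The path runs in two stages through a single transition state, with no minimum between them.

Now the cost of getting there. The level here is ωB97M-V/def2-TZVP//B3LYP-D3(BJ)/def2-SVP in the gas phase and the kind of energy enthalpy, save where another is named; a barrier is measured from the complex of the two partners. The step has to clear a barrier of 30.7 kcal/mol at ωB97M-V/def2-TZVP//B3LYP-D3(BJ)/def2-SVP in the gas phase, in enthalpy, above the complex of the two partners. Where does it finish? The step ends with a reaction energy of -99.4 kcal/mol at ωB97M-V/def2-TZVP//B3LYP-D3(BJ)/def2-SVP in the gas phase, in enthalpy, between the minima at the two ends of the path.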